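`CC(C)C[C@:8]1([N+:2](=[O:7])[O-:5])CCC[CH2:6]1`

Three bonds have to change in this step: H6-C6 and C8-N2 must break, and H6-O5 must form. The reaction as drawn is `CC(C)C[C@:8]1([N+:2](=[O:7])[O-:5])CCC[CH2:6]1>>CC(C)C[C:8]1=[CH:6]CCC1.[N:2](=[O:7])[OH:5]`. As drawn, from left to right, this step is a five-centre loss of nitrous acid from a nitroalkane. In the reactant `CC(C)C[C:8]1([N+:2](=[O:7])[O-:5])CCC[CH2:6]1`, C8 is a ring carbon and carries both the nitro group, through N2, and a branched alkyl chain. C8 bears no hydrogen. Its ring neighbour C6 holds H6, and O5 is one of the two oxygens on N2. Read in sequence, O5 is bonded to N2, N2 to C8, C8 to C6 and C6 to H6, so these five atoms form a chain whose two ends, O5 and H6, must become bonded. The nitrogen N2 has to leave C8 with both its oxygens. What stays behind is the ring `CC(C)C[C:8]1=[CH:6]CCC1`, in which C6-C8 is a double bond, and beside it stands `[O:7]=[N:2][OH:5]`, with the former H6 on O5.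

For the changes in these bonds, bond orders are Wiberg bond orders in the IAO basis. Energies enter from here on: unless something else is named, barriers are counted from the minimum at the reactant end of the path and given in electronic energy, in the gas phase, at B3LYP-D3(BJ)/def2-SVP. The three bonds to read along the path are H6-O5, H6-C6 and C8-N2. 3% of the way along the stretch of the path in which the bonds change, the electronic energy at B3LYP-D3(BJ)/def2-SVP in the gas phase lies 6.1 kcal/mol above the minimum at the reactant end of the path; H6-O5 measures 2.08 Å (bond order 0.02), H6-C6 measures 1.10 Å (0.92), C8-N2 measures 1.74 Å (0.71). How high is the summit of the path? The calculation gives a barrier of 37.1 kcal/mol in electronic energy above the minimum at the reactant end of the path at B3LYP-D3(BJ)/def2-SVP in the gas phase, and beside it stands a barrier of 39.8 kcal/mol in electronic energy above the minimum at the reactant end of the path at ωB97M-V/def2-TZVP//B3LYP-D3(BJ)/def2-SVP in the gas phase. The path has a single stage. Where does the transition state lie? The transition state is reached at 80% of the stretch of the path in which the bonds change. How far have the three bonds changed at that point? At the transition state the three forming and breaking bonds stand, on average, at 61% of their change in bond order; under 40% counts as early and over 60% as late, so it is late; the per cent of the stretch measures something else, the place on the way.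

Do H6-C6 and H6-O5 change together or one after the other? Along the path H6-C6 and H6-O5 change together. What of C8-N2, the bond that holds the nitro group on the ring? C8-N2 is half changed at 57% of the stretch of the path in which the bonds change. And how does C8-N2 stand against the two bonds to H6 at the transition state? C8-N2 is further along than H6-O5 at the transition state, and at the transition state, H6-C6 is less advanced than C8-N2.

Then H6-O5 and H6-C6 are the bonds to read again, with H6 now passing to O5. 99% of the way along the stretch of the path in which the bonds change, the electronic energy at B3LYP-D3(BJ)/def2-SVP in the gas phase lies 25.8 kcal/mol above the minimum at the reactant end of the path; H6-O5 measures 1.00 Å (bond order 0.74), H6-C6 measures 1.80 Å (0.09), C8-N2 measures 2.41 Å (0.04). From the point at 99% of that stretch the energy has 12.7 kcal/mol yet to fall to the minimum at the product end of the path. For the whole step, the calculation yields a reaction energy that comes to 13.1 kcal/mol in electronic energy between the minima at the two ends of the path at B3LYP-D3(BJ)/def2-SVP in the gas phase.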